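Which bonds have to be made and broken in `[H]/N=[CH:6]/[NH:4]C/[CH:5]=[CH:1]\C>>[H]/N=[CH:6]/[CH:1](C)[CH:5]1C[NH:4]1`, and where does the barrier of this step stand among steps of its kind? This step is classed by the bonds that change in it: a carbon-carbon bond forms, a carbon-nitrogen bond forms, a carbon-nitrogen bond breaks and a carbon-carbon double bond becomes a single bond; the other members are steps that start from one molecule, taken from two public data sets and computed anew, that share this pattern. Of a structure only the changing bonds, and which of them have an atom in common, decide on membership; 10 non-hydrogen atoms is the largest member's size.

C6-C1 and N4-C5 have to be made, N4-C6 has to be broken, and C5-C1 drops to a single bond. The reactant is one open chain, a formamidine whose amine nitrogen N4 carries a butenyl group. C6 is the amidine carbon: it bears one hydrogen, a double bond to an imine nitrogen with a hydrogen of its own, and a single bond to N4. N4 bears one hydrogen and a methylene group, and that methylene carbon links it to C5. C5 and C1 are the two carbons of the alkene. Each bears one hydrogen, and C1 also carries a methyl group. At the saddle point the reacting atoms C6, N4, C5 and C1 form a ring of four atoms. In the product, the new N4-C5 bond closes a three-membered ring of N4, C5 and the methylene carbon, an aziridine. The new C6-C1 bond leaves C6 attached to C1 in place of N4, and C1 now bears C6, C5, the methyl group and one hydrogen.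

On geometries from B3LYP-D3(BJ)/def2-SVP throughout: electronic energies in the gas phase, with barriers from the minimum at the reactant end of the path. 80.2 kcal/mol at B3LYP-D3(BJ)/def2-SVP, 78.0 kcal/mol at ωB97M-V/def2-TZVP: this step's barrier moves by -2.2 kcal/mol between the two. That move has a median of -1.7 kcal/mol in its class (182 steps computed alike) and runs from -3.8 kcal/mol to +2.4 kcal/mol in eight of ten: this step lies inside that span. A median move of -1.7 kcal/mol is less than the scatter around it: the allowance counts for more than the median; the barrier at ωB97M-V/def2-TZVP of a next step computed alike is estimated by its barrier at B3LYP-D3(BJ)/def2-SVP with the class's median added, give or take 4.1 kcal/mol: the sum lay that near in eight of ten or more of the steps counted. Taken as it is, this step's barrier at B3LYP-D3(BJ)/def2-SVP misses the one at ωB97M-V/def2-TZVP by 2.2 kcal/mol; adding the median gives 78.5 kcal/mol and leaves 0.5 kcal/mol: within the allowance. This step is itself among the 182 steps counted.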